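Which bonds have to be made and broken, and between which atoms, in the step `C[N:4]=[C:2]=[N:5]c1ccc(Cl)cc1.C[C:10](=[O:9])[OH:8]>>C/[N:4]=[C:2](/[NH:5]c1ccc(Cl)cc1)[O:9][C:10](C)=[O:8]`?

As drawn, from left to right, this step is an addition of a carboxylic acid to a carbodiimide over a ring of six, giving the O-acylisourea.

Two bonds are new on the product side, N5-H8 and C2-O9, and one is gone, O8-H8. On the left stand two molecules. The carbodiimide `C[N:4]=[C:2]=[N:5]c1ccc(Cl)cc1` has C2 as its central carbon, joined by double bonds to N4 and to N5. N4 carries a methyl group. N5 carries a benzene ring, and a chlorine stands on the ring carbon opposite the one bound to N5. The acid `C[C:10](=[O:9])[OH:8]` is acetic acid: C10 carries a methyl group, a double bond to O9 and a single bond to O8, and O8 carries H8.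

On the right stands one molecule, `C/[N:4]=[C:2](/[NH:5]c1ccc(Cl)cc1)[O:9][C:10](C)=[O:8]`, and every atom of both reactants is in it. H8 passes from O8 to N5, and N5 now holds the former H8, the chlorinated ring and C2. N5-C2 drops to a single bond. In the product C2 has a double bond to N4 and single bonds to N5 and O9, and it bears no hydrogen. At the acid end, O9-C10 drops to a single bond and C10-O8 rises to a double bond. O9 now bridges C2 and C10, and O8 is the carbonyl oxygen, bound to C10 alone.

Reaction energies are differences between the separate, relaxed molecules of the two sides; the geometries come from B3LYP-D3(BJ)/def2-SVP and stay the same at both levels; electronic energies in the gas phase are used throughout. This step's reaction energy is -14.8 kcal/mol at M06-2X/def2-TZVP and -16.0 kcal/mol at ωB97M-V/def2-TZVP, a shift of -1.2 kcal/mol. Among the 71 steps counted for this class, the same change of level shifts the reaction energy by -1.1 kcal/mol in the median, by -1.4 kcal/mol to -0.8 kcal/mol in eight of ten; this step, one of those counted, lies inside that span. For a further step in this class, the class's rule gives that step's reaction energy at ωB97M-V/def2-TZVP as the one at M06-2X/def2-TZVP less 1.1 kcal/mol, with a margin of 0.3 kcal/mol, as far as that span reaches from the median; it is the shift's spread that the margin measures: how near either level comes to the true value is another matter. On this step: -14.8 kcal/mol less 1.1 kcal/mol gives -15.9 kcal/mol; the calculation at ωB97M-V/def2-TZVP has -16.0 kcal/mol; the difference, 0.1 kcal/mol, is inside the margin; taken over unchanged, the value at M06-2X/def2-TZVP would lie 1.2 kcal/mol from the one at ωB97M-V/def2-TZVP.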